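At the reactant end of the path stands `C[NH:7][CH2:8]/[N:1]=[C:3](/N)O`, with every bond still as drawn. The methylamino nitrogen N7 is attached to the methylene carbon C8. C8 is attached to the imine nitrogen N1, and N1 is doubly bonded to C3, the carbon that also carries an amino group and a hydroxyl group. The product is `C[NH:7][C:3](N)(O)[N:1]=[CH2:8]`. In it N7 sits on C3, which now has four single bonds, and the methylene carbon C8 is left as the end of a double bond to N1.

Reading one structure against the other gives the list of changes. N7-C3 forms. C8-N7 breaks. C3-N1 drops to a single bond, and C8-N1 rises to a double bond. The methylamino group therefore moves from one neighbour of N1 to the other, and the four atoms N7, C8, N1 and C3 make up the ring of reacting atoms at the transition state.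

Three questions are open. Do the new bond and the breaking bond change in one motion, or one after the other? Where on the path does the transition state lie? How high is the barrier?

Two conventions are needed to follow the path. For the bonds, by bond order is meant the Wiberg bond order in the IAO basis, by charge the IAO charge. For the energies, barriers are counted from the minimum at the reactant end of the path; unless something else is named they are given in electronic energy, in the gas phase, at B3LYP-D3(BJ)/def2-SVP.

The atoms to watch on the reactant side of the summit are N7 and its two carbon partners, the old one C8 and the new one C3. The calculation finds that 24% into the stretch of the path in which the bonds change, the electronic energy at B3LYP-D3(BJ)/def2-SVP in the gas phase stands at 59.6 kcal/mol above the minimum at the reactant end of the path; N7-C3 is 1.85 Å long (bond order 0.40), C8-N7 is 1.53 Å long (0.92).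

The question of the sequence can now be put to the path as a whole. On this, along the path N7-C3 changes before C8-N7. The markers are these: N7-C3 is half changed at 31% of the stretch of the path in which the bonds change, and C8-N7 is half changed at 63% of that stretch.

Next comes the location of the summit. In the computed path the transition state lies at 57% of that stretch, and judged by how far the bond changes have come, the transition state is central.

The height of that summit is a 70.1 kcal/mol barrier in electronic energy above the minimum at the reactant end of the path at B3LYP-D3(BJ)/def2-SVP in the gas phase. A single-point energy on the same geometries yields a 66.0 kcal/mol barrier in electronic energy above the minimum at the reactant end of the path at ωB97M-V/def2-TZVP//B3LYP-D3(BJ)/def2-SVP in the gas phase.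

What remains is the product side of the summit. The thing to look at there is again the pair of bonds at N7, the contact to C3 and the contact to the departing methylene carbon C8. At this stage, 76% into the stretch of the path in which the bonds change, the electronic energy at B3LYP-D3(BJ)/def2-SVP in the gas phase stands at 62.6 kcal/mol above the minimum at the reactant end of the path; N7-C3 is 1.57 Å long (bond order 0.85), C8-N7 is 2.05 Å long (0.27).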